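How high is the barrier for this amide to turn? That number comes last; begin at the drawing.

`Cl[C:5]([C:2]([NH:1][c:7]1sc(n[n:6]1)-c1ccc([N+]([O-])=O)cc1)=[O:3])(Cl)Cl`

The step is a rotation around the bond from carbon to nitrogen of an N-aryl amide. The axis is C2-N1. On its carbon side sit O3 and the trichloromethyl group, joined through C5. On its nitrogen side sit H1 and the thiadiazole ring, joined through C7. That ring holds two ring nitrogens and a sulfur, and it carries a nitrophenyl group on its other carbon.

Behind the geometries and energies stands the neural network potential OrbMol v2. The drawing leaves several questions open. Which atom keeps O3 company at each end of the step? Does N1 stay in one plane with its three neighbours on the way up? Do the bonds at C2 change? Do the groups beside the axis stay still? And how much energy does the turn cost?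

Follow the carbonyl oxygen first. The side of O3 is held by C7 in the starting form and by H1 in the final form. The torsion angle O3-C2-N1-H1 goes from about 180° through 47° at the top of the barrier to about 10°. In the starting form the dihedral angle O3-C2-N1-C7 is about 0°, at the top of the barrier -79°, in the final form about 170°. At the top of the barrier C7 and H1 straddle the carbonyl plane and lean toward O3.

Then look at the nitrogen. At the top of the barrier the total of the bond angles around N1 comes to about 340°; it is 360° in the starting form and 357° in the final form. Only one of the two paths over the top was calculated.

The bonds at C2 come next. C2-N1 runs from 1.36 Å in the starting form to 1.43 Å at the top of the barrier and to 1.38 Å in the final form. C2-O3 moves from 1.20 Å through 1.19 Å at the top of the barrier to 1.20 Å. C2-C5 is 1.55 Å at all three points.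

Now look outward, past the axis. N1-C7 turns as well on the way. The departure from flat about N1-C7 runs from about 0° through about 35° at the top of the barrier to about 60°. The group joined through C2-C5 turns as well.

OrbMol v2 was built to copy ωB97M-V in def2-TZVPD. Now we can return to your question. The scale is gas-phase electronic energy, from the starting minimum. The turn passes through a saddle point 18.5 kcal/mol above the start. The path began from a single initial conformer. The step ends 9.7 kcal/mol above its start. That leaves a barrier of 8.8 kcal/mol for the way back.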